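`COc1cc[c:6]([N:4]=[N+:9]=[N-:5])[n:2]c1`

A: The azido group sits on C6 of a pyridine ring, and the ring nitrogen N2 stands right next to C6. The methoxy group sits para to C6, on a ring carbon with no label. As drawn, the step is `COc1cc[c:6]([N:4]=[N+:9]=[N-:5])[n:2]c1>>COc1cc[c:6]2[n:4][n:9][n:5][n:2]2c1`.

B: What joins to what?

A: N2-N5 forms. N5 is the terminal nitrogen of the azido group, and N2 is the ring nitrogen.

B: Does any atom leave?

A: None does. Reactant and product hold the same atoms, and no hydrogen moves.

B: And what breaks?

A: No bond breaks as drawn. One bond forms, and the azido chain becomes part of a new ring.

B: Walk me round that ring.

A: Start at N2 and go through C6, N4 and N9 to N5. The new bond joins the two ends of that chain.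

B: What does the product look like?

A: It has a ring of five atoms, four nitrogens and one carbon, fused to the six-membered ring of the pyridine. The two rings share one carbon-nitrogen bond.

B: What happens to the formal charges?

A: In the reactant N9 bears a positive formal charge and N5 a negative one. The product as drawn bears none.

B: And N2 itself?

A: In the reactant N2 has two ring neighbours. In the product it has three, the third being N5, and it belongs to both rings.

B: What about C6-N4 and N9-N5?

A: C6-N4 is drawn as a single bond in the reactant, and N9-N5 as a double bond. In the product both are bonds of the new ring.

B: And the methoxy group?

A: It stays on its carbon, outside the new ring.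

B: How high is the barrier to this ring closure?

A: No structure was relaxed in a solvent: each number there rests on single points at the gas-phase geometries and is set against the gas phase; energies are electronic, at B3LYP-D3(BJ)/def2-SVP, the barrier counted from the minimum at the reactant end of the path; 0.5 kcal/mol or less counts as about the same.

B: For the ring closure, the calculation gives a barrier of 20.8 kcal/mol in the gas phase.

A: The conductor-like model lowers the barrier by 1.6 kcal/mol in acetonitrile and lowers it by 0.8 kcal/mol in toluene.

B: SMD lowers the barrier by 2.4 kcal/mol in acetonitrile and lowers it by 1.5 kcal/mol in toluene.

A: For acetonitrile SMD leaves the barrier 0.8 kcal/mol below the conductor-like model's, the larger of the two gaps between the models.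

B: By charge is meant the IAO charge.

A: The labelled atoms are, as drawn, the ring nitrogen N2, the ring carbon C6 and the azido nitrogens N4, N9 and N5: N2-N5 forms, and C6-N4 and N9-N5 change bond order.

B: The labelled atoms bear 0.37 e less charge, whatever its sign, at the transition state than at the reactant end of the path. Of every 100 steps computed alike whose labelled atoms bear over 0.10 e less charge, signs aside, at the transition state, acetonitrile in the conductor-like model lowers the barrier in 31, leaves it about the same in 36 and raises it in 33: this step is one of the 31 with the lower barrier; in SMD acetonitrile lowers this step's barrier.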